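Start with the groups on the reacting atoms, in the reaction `CO[C:9](=[CH2:3])[O:2][CH2:8][C:4]#[C:7]C1CCCC1>>CO[C:9]([CH2:3][C:7](C1CCCC1)=[C:4]=[CH2:8])=[O:2]`. On the left, C9 carries a methoxy group, is doubly bonded to the methylene end C3 and singly bonded to O2. O2 is bonded to C8, a methylene carbon on the alkyne carbon C4. The other alkyne carbon, C7, bears the cyclopentyl ring. On the right, C9 is the carbonyl carbon of a methyl ester, C3 is a methylene group between C9 and C7, and C7, C4 and C8 make up the allene, with the cyclopentyl ring still on C7.

As drawn, from left to right, this step is a propargyl Claisen-type [3,3]-sigmatropic rearrangement to an allene. As drawn, C3-C7 forms and O2-C8 breaks. C9-O2 rises to a double bond, C3-C9 drops to a single bond and C8-C4 rises to a double bond, while the triple bond C4-C7 ends up as a double bond of the allene. At the saddle point the reacting atoms C3, C9, O2, C8, C4 and C7 form a ring of six atoms.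

That saddle point and the minima on both sides were optimised at B3LYP-D3(BJ)/def2-SVP. The levels M06-2X/def2-TZVP and ωB97X-D/def2-TZVP enter as single points on those geometries. How high does the barrier of this step stand at each of the three levels? And what does going from the geometry's own level to each of the other two do to that number?

What follows is electronic energy at B3LYP-D3(BJ)/def2-SVP in the gas phase, with each barrier counted from the reactant at its lowest located minimum, wherever nothing else is named. Begin with the shifts. From B3LYP-D3(BJ)/def2-SVP to M06-2X/def2-TZVP//B3LYP-D3(BJ)/def2-SVP the barrier, counted from the reactant at its lowest located minimum, rises by 5.7 kcal/mol; both barriers are in electronic energy in the gas phase. For the second of the single-point levels, from B3LYP-D3(BJ)/def2-SVP to ωB97X-D/def2-TZVP//B3LYP-D3(BJ)/def2-SVP the barrier, counted from the reactant at its lowest located minimum, rises by 4.8 kcal/mol; both barriers are in electronic energy in the gas phase. As for the barriers themselves, the barrier in electronic energy above the reactant at its lowest located minimum in the gas phase, always with the saddle point and the minima on both sides as optimised at B3LYP-D3(BJ)/def2-SVP, comes to 22.0 kcal/mol at B3LYP-D3(BJ)/def2-SVP, 27.7 kcal/mol at M06-2X/def2-TZVP and 26.8 kcal/mol at ωB97X-D/def2-TZVP.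

Now the reaction energy of the step. The calculation arrives at a -38.2 kcal/mol reaction energy between the reactant and the product, each at its lowest located minimum, in electronic energy at B3LYP-D3(BJ)/def2-SVP in the gas phase. Next in the same order stands a -33.9 kcal/mol reaction energy between the reactant and the product, each at its lowest located minimum, in electronic energy at M06-2X/def2-TZVP//B3LYP-D3(BJ)/def2-SVP in the gas phase. The last of the three is a -38.2 kcal/mol reaction energy between the reactant and the product, each at its lowest located minimum, in electronic energy at ωB97X-D/def2-TZVP//B3LYP-D3(BJ)/def2-SVP in the gas phase.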